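Put yourself in the forecaster's seat for a moment. What could it see? It had the two drawn structures, the bonds that change, the level of theory, the medium and the questions to be answered. What could it not see? Any number from the calculation. So let us read the structures as it did.

The reactant is `C=[C:3]=[C:7](C(C)O)[O:6][C:8](C)=O`. C7 is one end of an allene and C3 is the allene's middle carbon. C7 also carries a hydroxyethyl group and the oxygen O6, and O6 is joined to the acetyl carbon C8. The product is `C=[C:3]([C:8](C)=O)[C:7](C(C)O)=[O:6]`. What has to happen between the two? C8-O6 breaks and C8-C3 forms, so the acetyl group moves from oxygen to carbon. C7-O6 rises to a double bond and C7-C3 drops to a single bond. The reacting atoms C8, O6, C7 and C3 make a ring of four at the transition state.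

Now the reasoning. The forecaster argued that a ring of four atoms would leave little room for the electrons to reorganise, and it expected the acetyl shift to be costly on that ground. Against this, the forecaster reasoned that giving up the cumulated double bonds should help. It also thought that C3 would be a good site for the acetyl carbon to attack. The forecaster concluded that the barrier should lie under what it would assign to an acyl shift in a plain enol ester. On the geometry, the forecaster mistakenly pictured O6 leaving with charge spread over both oxygens of the acetate unit (breaking C8-O6 separates those oxygens, and O6 would leave as an enolate oxygen), so it expected C8-O6 to be clearly stretched. It expected the carbon-carbon bond to be only partly made at that point. And the look of the transition state? The forecaster reasoned that the four-atom ring would force both changes to happen together, so it guessed a central transition state despite the release of energy it expected.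

Now you can turn to the calculation, starting with the geometry. How close has C8 come to C3? The calculation gives a C8-C3 distance of 2.05 Å at the transition state, against a C8-C3 distance of 1.53 Å at the product end of the path. On this length, the blind forecast of 2.05 Å for C8-C3 at the transition state is exactly the calculated value and counts as a hit. And the bond to oxygen? The calculation gives a C8-O6 distance of 1.38 Å at the reactant end of the path and then a C8-O6 distance of 1.73 Å at the transition state. On this length, the forecast of 1.85 Å for C8-O6 is 0.12 Å longer than the calculated value and counts as a hit.

Lengths are one way to ask how far a bond has come, and bond orders are another. A word on definitions: charges are IAO charges and bond orders are Wiberg bond orders in the IAO basis, at B3LYP-D3(BJ)/def2-SVP. The saddle point has C8-C3 with a bond order of 0.37 at the transition state and C8-O6 with a bond order of 0.51. The other two sides of the ring are part of the picture too, and the calculation gives C7-O6 with a bond order of 1.32 and C7-C3 with a bond order of 1.41. Set against the whole change of each bond, C8-C3 stands at 37% of its change in bond order, and C8-O6 stands at 50% of its change in bond order. For the pair, on average the two forming and breaking bonds stand at 43% of their change in bond order. As for the course of the path, the path runs in one stage. On the position of the saddle point, the blind forecast that the transition state would be central holds: the saddle point is central.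

That leaves the energies, and you need the convention before you hear them: what follows is electronic energy at ωB97M-V/def2-TZVP on geometries from B3LYP-D3(BJ)/def2-SVP in the gas phase wherever nothing else is named, with each barrier counted from the minimum at the reactant end of the path. Where does the path end? The calculation gives a -21.6 kcal/mol reaction energy in electronic energy between the minima at the two ends of the path at ωB97M-V/def2-TZVP//B3LYP-D3(BJ)/def2-SVP in the gas phase. And how high is the climb? The calculation gives a 37.8 kcal/mol barrier in electronic energy above the minimum at the reactant end of the path at ωB97M-V/def2-TZVP//B3LYP-D3(BJ)/def2-SVP in the gas phase. On the barrier, the blind forecast of 33.0 kcal/mol for the barrier in electronic energy above the minimum at the reactant end of the path at ωB97M-V/def2-TZVP//B3LYP-D3(BJ)/def2-SVP in the gas phase lies 4.8 kcal/mol under the calculated value.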